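`O=[C:8]1[CH2:1][C@@:4](c2cc(F)cc(F)c2)(C(F)(F)F)[O:7]1`

Bonds to break, note to self: C1-C8 and C4-O7, in `O=[C:8]1[CH2:1][C@@:4](c2cc(F)cc(F)c2)(C(F)(F)F)[O:7]1>>O=[C:8]=[O:7].Fc1cc(F)cc([C:4](C(F)(F)F)=[CH2:1])c1`. The step drawn here, read from left to right, is a loss of carbon dioxide from a beta-lactone ([2+2] cycloreversion to an alkene).

The starting molecule is `O=[C:8]1[CH2:1][C@@:4](c2cc(F)cc(F)c2)(C(F)(F)F)[O:7]1`, a four-membered ring of C8, C1, C4 and O7. C8 is the carbonyl carbon, with a double bond to an oxygen outside the ring and single bonds to C1 and O7. C1 is a methylene carbon with two hydrogens, bonded to C8 and C4. C4 carries O7, C1, a trifluoromethyl group and a difluorophenyl group with its fluorines on the two meta positions. C4 is a stereocentre, drawn with one definite configuration. Of the four ring atoms, C4 is the one with carbon substituents outside the ring. No formal charge appears on any atom, on either side of the arrow.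

No new pair of atoms gets bonded: C1 and C4 are already neighbours, and so are O7 and C8. Breaking the two bonds splits the ring into two pieces. One piece is C8 with its two oxygens, and O7-C8 rises to a double bond, giving `O=C=O`. The other piece is C1 and C4 with their substituents, and C1-C4 rises to a double bond, giving the alkene `[CH2:1]=[C:4](c1cc(F)cc(F)c1)C(F)(F)F`. C1 is now the terminal methylene end of that alkene, and the alkene has no stereocentre.

The zero of every barrier is the reactant at its lowest located minimum; all barriers rest on electronic energies from B3LYP-D3(BJ)/def2-SVP; a solvent model enters by single points alone, on the geometries optimised in the gas phase. From the gas phase to a conductor-like polarizable continuum model of acetonitrile this step's barrier goes from 39.3 kcal/mol to 36.2 kcal/mol: the change of medium shifts the barrier by -3.1 kcal/mol. Looking at all 172 counted steps of this class, the median shift of the barrier is -4.1 kcal/mol; eight of ten lie between -6.8 kcal/mol and -0.6 kcal/mol; this step is one of the counted; it lies within that span. Should a further step of the class come up, its barrier in the gas phase less 4.1 kcal/mol stands for the one in the conductor-like model of acetonitrile; the margin that goes with the estimate is 3.5 kcal/mol, the farthest that the span runs from its median; the margin is as wide as the shift scatters in the class and says nothing of a model's accuracy; the margin of this class is larger than half of its median shift (3.5 kcal/mol against 4.1 kcal/mol): in eight of ten counted steps the barrier shifts the same way, by -6.8 kcal/mol at one end and -0.6 kcal/mol at the other. Taking this step as the case, 39.3 kcal/mol less 4.1 kcal/mol is 35.2 kcal/mol; computed in the conductor-like model of acetonitrile, the barrier is 36.2 kcal/mol, so that 1.0 kcal/mol lies between the two, inside the margin; had nothing been taken off, 3.1 kcal/mol would lie between the two. B3LYP-D3(BJ)/def2-SVP puts this step's gas-phase barrier too low: on the same geometries ωB97M-V/def2-TZVP gives 47.4 kcal/mol.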